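Question: which bonds change in the step below, what is its barrier at each of two levels of theory, where does it stand in its class, and what allowance belongs to a next step of that class?

In `CO[CH2:1][C@H:8](C)[O:6][C:9](SC)=[S:2]>>CO/[CH:1]=[CH:8]/C.CS[C:9](=[O:6])[SH:2]`, a methoxy group and two hydrogens, H1 among them, sit on C1, and next to C1 stands C8, a stereocentre that bears a methyl group, one hydrogen and O6. As drawn, from left to right, this step is a Chugaev elimination.

The reactant `CO[CH2:1][C@H:8](C)[O:6][C:9](=[S:2])SC` is a xanthate ester: O6 joins C8 to C9, and C9 carries the thione sulfur S2 and a methylthio group. The chain from H1 to S2 runs through C1, C8, O6 and C9, five bonds in all. Six bonds change. H1 passes from C1 to S2: the H1-C1 bond breaks and the H1-S2 bond forms. The C8-O6 bond breaks as well, and this parts the carbon chain from the xanthate group. C1-C8 rises to a double bond, O6-C9 rises to a double bond, and C9-S2 drops to a single bond. At the saddle point H1, C1, C8, O6, C9 and S2 form a ring of six atoms. The products are the enol ether `C/[CH:8]=[CH:1]/OC`, with its methoxy group and its methyl group drawn trans across the new double bond, and `CS[C:9](=[O:6])[SH:2]`, in which C9 bears O6 as a carbonyl oxygen, S2 as a thiol sulfur holding the former H1, and the methylthio group.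

Geometries from B3LYP-D3(BJ)/def2-SVP; on them electronic energies in the gas phase, barriers from the reactant at its lowest located minimum. The barrier of this step: 43.4 kcal/mol at M06-2X/def2-TZVP; 41.5 kcal/mol at ωB97M-V/def2-TZVP; the move, -1.9 kcal/mol. That move has a median of -1.6 kcal/mol in its class (105 steps computed alike) and runs from -2.0 kcal/mol to -1.1 kcal/mol in eight of ten: this step lies inside that span. Add the class's median to a barrier at M06-2X/def2-TZVP: in eight of ten or more of these steps the sum lay within 0.5 kcal/mol of the barrier at ωB97M-V/def2-TZVP; on a next step of the class allow for as much. This step's own sum, 41.8 kcal/mol, misses its barrier at ωB97M-V/def2-TZVP by 0.3 kcal/mol: within the allowance; taken as it is, the barrier at M06-2X/def2-TZVP misses that at ωB97M-V/def2-TZVP by 1.9 kcal/mol; this step is one of the 105 steps counted.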